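Start at the reactant end of the path, where no bond has started to change yet. The whole step is drawn as `Cl[C:9]#[N+:6][O-:1].CC(C)(C)/[CH:7]=[CH:3]/[N+](=O)[O-]>>CC(C)(C)[C@H:7]1[O:1][N:6]=[C:9](Cl)[C@@H:3]1[N+](=O)[O-]`. The step drawn here, read from left to right, is a 1,3-dipolar cycloaddition of a nitrile oxide to an alkene.

What are the two molecules at this end? The nitrile oxide, `[O-:1][N+:6]#[C:9]Cl`, is a chain of four atoms: a chlorine atom on C9, C9 joined to N6 by a triple bond, and N6 joined to O1. As drawn, N6 carries a formal positive charge and O1 a formal negative charge. The alkene, `CC(C)(C)/[CH:7]=[CH:3]/[N+](=O)[O-]`, has its double bond between C7 and C3.

What sits on the reacting atoms? C9 bears the chlorine atom. C3 bears a nitro group and one hydrogen, so the nitrogen of that group stands directly next to C3. C7 bears a tert-butyl group and one hydrogen, so the neighbour of C7 is a carbon that carries three methyl groups.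

Which atoms join? Two new bonds are drawn. C9-C3 forms, which ties the chlorine-bearing carbon to the nitro-bearing carbon. O1-C7 forms, which ties the oxygen to the carbon with the tert-butyl group.

What happens to the bonds already there? C9-N6 drops from a triple to a double bond. C3-C7 drops to a single bond. O1-N6 is drawn as a single bond on both sides of the arrow. Nothing in the drawing comes apart.

What stands at the product end? The two molecules have become one ring of five atoms, running from C7 to O1, N6, C9 and C3 and back to C7. The chlorine atom is still on C9, the nitro group on C3 and the tert-butyl group on C7. N6 and O1 carry no formal charge there, and C3 and C7 are both drawn as stereocentres, each with its hydrogen.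

What lies between the two ends? At the saddle point the reacting atoms C9, C3, C7, O1 and N6 form a ring of five atoms. How far along its path does that saddle point stand, and where does this step stand among its like?

How far a bond has come means the share that it has made of its change in Wiberg bond order between the path's two ends; energies are electronic, at B3LYP-D3(BJ)/def2-SVP, in the gas phase, counted from the complex of the two partners. 11.1 kcal/mol up to the saddle point, -43.7 kcal/mol from end to end of the path. The saddle point in numbers: C9-C3 2.28 Å (bond order 0.23) and O1-C7 2.33 Å (bond order 0.21). There the two forming bonds have come 23% of their way on the mean; in its class, 1,461 steps computed alike, the median is 26% and eight of ten lie between 21% and 31%: this step lies inside that span. Halved at the median of their reaction energies, -34.6 kcal/mol, these steps show a median of 24% at the saddle points of the more downhill half and of 29% in the other half: in this class the bonds have come less far at the saddle points of the more downhill steps; this step is of the more downhill half. Three classes, computed alike and ordered by their median reaction energies, each with that median and, behind it, the median of how far the bonds have come at its saddle points: this step's class, 1,461 steps: -34.6 kcal/mol, 26%; a [2+2] cycloaddition of two ketenes to a 4-alkylidene beta-lactone (the diketene type), 251 steps: -30.8 kcal/mol, 33%; a [1,7]-sigmatropic hydrogen shift, 67 steps: -3.7 kcal/mol, 49%. In this step's class the bonds have come within 5 points of the class's median in eight of ten or more of the steps: so much to allow for on a next step of the class; less far the more downhill that next step is. On the same geometries the more reliable ωB97M-V/def2-TZVP gives this step a reaction energy of -52.2 kcal/mol. At ωB97M-V/def2-TZVP the median reaction energy for this step's class would be about -45 kcal/mol in place of -34.6 kcal/mol.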